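`C[C:2](C)=[CH2:3].C=[C:1](C)[CH:6]=O`

Four atoms make the ring in which the bonds change at the saddle point of this step: C1, C3, C2 and C6. Two small alkenes supply them, and the whole reaction is drawn as `C[C:2](C)=[CH2:3].C=[C:1](C)[CH:6]=O>>C=[C:1](C)[CH2:3][C:2](C)(C)[CH:6]=O`. Two carbon-carbon bonds form, a carbon-carbon bond breaks and a carbon-carbon double bond becomes a single bond: this pattern the step shares with the other members of its class, steps that start from two molecules, all from a public data set, all recomputed at one level. The sorting looks at the changing bonds and at which of them share an atom, at nothing beyond in the molecules; the members hold up to 10 non-hydrogen atoms. Read it as you would any scheme: what is joined to what on the left, then what is joined to what on the right. One partner is isobutene, `[CH2:3]=[C:2](C)C`, where C2 carries two methyl groups and is double-bonded to C3, a methylene end. The other partner is methacrolein, `C=[C:1](C)[CH:6]=O`, where C1 carries a methyl group, a methylene end through a double bond, and the aldehyde carbon C6, which holds one hydrogen and the oxygen. C1-C6 breaks. C1-C3 forms, and C2-C6 forms. C2-C3 drops to a single bond. In the product, `C=[C:1](C)[CH2:3][C:2](C)(C)[CH:6]=O`, C2 has four carbon neighbours: its two methyl groups, C3 and the aldehyde carbon C6. C3 is a methylene link between C2 and C1, and C1 bears C3 in place of C6.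

The two barriers are taken from the separated molecules; one level serves throughout, B3LYP-D3(BJ)/def2-SVP in the gas phase, for geometries and harmonic frequencies too; in this class two molecules meet at the saddle point. No vibration is ever at rest; what all of them keep at absolute zero is the zero-point energy, and its change enters the barrier. This step's barrier: 65.1 kcal/mol in electronic energy, 65.5 kcal/mol with zero-point energy; the correction is +0.4 kcal/mol. Over 186 counted steps of the class: a median correction of +0.9 kcal/mol, +0.1 kcal/mol to +1.5 kcal/mol for four in five; this step's correction lies inside that range. The rule to carry over: electronic barrier plus 0.9 kcal/mol gives the barrier with zero-point energy, within 0.8 kcal/mol for at least four in five counted steps. Here: 65.1 kcal/mol plus 0.9 kcal/mol makes 66.0 kcal/mol, against 65.5 kcal/mol computed: 0.5 kcal/mol apart, inside the margin.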